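`C[C:1]#[N+:4][O-:5].C[C:7](C)=[N:3]C1CC1`

Five atoms make up the ring in which the bonds change: C1, N4, O5, C7 and N3. The reaction as drawn is `C[C:1]#[N+:4][O-:5].C[C:7](C)=[N:3]C1CC1>>C[C:1]1=[N:4][O:5][C:7](C)(C)[N:3]1C1CC1`. The step drawn here, read from left to right, is a 1,3-dipolar cycloaddition of a nitrile oxide to an imine. Three of the ring atoms, C1, N4 and O5, come from `C[C:1]#[N+:4][O-:5]`; the other two, N3 and C7, come from `C[C:7](C)=[N:3]C1CC1`. In `C[C:1]#[N+:4][O-:5]`, C1 carries a methyl group and a triple bond to N4; N4 bears the positive formal charge, and O5, bonded to N4, bears the negative one. In `C[C:7](C)=[N:3]C1CC1`, C7 carries two methyl groups and a double bond to N3, and N3 carries the cyclopropyl ring.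

Two bonds form, C1-N3 and O5-C7. N3-C7 drops to a single bond. C1-N4 is drawn triple on the left of the arrow and double on the right. In `C[C:1]1=[N:4][O:5][C:7](C)(C)[N:3]1C1CC1`, the ring runs through C1, N4, O5, C7 and N3: C1 holds its methyl group and a double bond to N4, O5 links N4 to C7, C7 holds both methyl groups, and N3, joined to C1 and C7, holds the cyclopropyl ring. Both formal charges are gone from the drawing. Three matters stay open: where the transition state lies, how high it stands, and in what order the two new bonds change.

Here the level is B3LYP-D3(BJ)/def2-SVP in the gas phase, energies are told in electronic energy and a barrier is measured from the complex of the two partners, save where something else is named. The bond orders are of Wiberg's kind, in the IAO basis. The two pairs of atoms to watch along the path are C1 with N3 and O5 with C7. Once 1% of the stretch of the path in which the bonds change lies behind, the electronic energy at B3LYP-D3(BJ)/def2-SVP in the gas phase has come to 11.2 kcal/mol above the complex of the two partners; C1-N3 measures 2.39 Å (bond order 0.07), O5-C7 measures 2.65 Å (0.04). The path runs in one stage.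

Where does the transition state lie? The transition state is reached at 22% of the stretch of the path in which the bonds change. How high does the path stand there? The calculation gives a barrier of 16.7 kcal/mol at B3LYP-D3(BJ)/def2-SVP in the gas phase, in electronic energy, above the complex of the two partners. Beside it stands a barrier of 17.1 kcal/mol at ωB97M-V/def2-TZVP//B3LYP-D3(BJ)/def2-SVP in the gas phase, in electronic energy, above the complex of the two partners. How far have the forming bonds come at the transition state? At the transition state the two forming bonds stand, on average, at 23% of their change in bond order; under 40% counts as early and over 60% as late, so it is early; the per cent of the stretch measures something else, the place on the way.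

Do C1-N3 and O5-C7 change together or one after the other? Along the path C1-N3 changes before O5-C7. In the calculation, C1-N3 is half changed at 32% of the stretch of the path in which the bonds change, and O5-C7 is half changed at 55% of that stretch.

Next, O5 and C7 are the atoms to look at, beside C1 and N3. Once 74% of the stretch of the path in which the bonds change lies behind, the electronic energy at B3LYP-D3(BJ)/def2-SVP in the gas phase has come to 18.4 kcal/mol below the complex of the two partners; C1-N3 measures 1.45 Å (bond order 0.98), O5-C7 measures 1.70 Å (0.73). At 74% of that stretch the path is not yet at its end: the energy there lies 13.9 kcal/mol above the minimum at the product end of the path. The calculation puts the whole step at a -32.3 kcal/mol reaction energy at B3LYP-D3(BJ)/def2-SVP in the gas phase, in electronic energy, between the minima at the two ends of the path. With the geometries unchanged, a better level, ωB97M-V/def2-TZVP, gives this step a reaction energy of -41.1 kcal/mol.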